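A: Begin with the drawing. `FC(F)(F)c1ccc(-c2ccsc2[CH:4]=[O:7])c(C(F)(F)F)c1.[IrH+:6]<-1<-2<-3<-45(<-[NH2:3]CC[N:1]5S(=O)(c5ccc(C)cc5)=O)<-[cH]5[cH]4[cH]3[cH-]2[cH]15>>FC(F)(F)c1ccc(-c2ccsc2[CH2:4][OH:7])c(C(F)(F)F)c1.[Ir+:6]1<-2<-3<-4<-5([N:1](CC[NH:3]1)S(=O)(c1ccc(cc1)C)=O)<-[cH]1[cH]5[cH]4[cH-]2[cH]31`. At the far end sits a benzene ring carrying trifluoromethyl groups, bonded to a thiophene ring. Beside the sulfur of that thiophene, C4 bears O7 as an aldehyde. The partner molecule has its metal at Ir6, bonded to H6 and to N3, and N3 holds H3 beside a further hydrogen. A chain of carbons links N3 to N1, and N1 carries a sulfonyl group.

B: The energies and geometries were produced by a neural network potential, OrbMol v2. What else sits on Ir6?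

A: In the starting complex Ir6 holds cyclopentadienyl and a tosylated ethylenediamine. The charges drawn on the metal and on its ring cancel, and the complex is neutral.

B: How do the molecules lie at the ends of the step?

A: At the start and at the end the two molecules form one complex.

B: What changes between those ends?

A: As drawn, C4-H6 and O7-H3 form, and Ir6-H6 and N3-H3 break. In kind, the step is a transfer of two hydrogens, one from iridium and one from nitrogen, to a carbonyl group.

B: How does the aldehyde partner sit against the metal?

A: The aromatic ring on C4 points away from the ring ligand of Ir6, and the opposite arrangement was not computed.

B: The forecaster was given the drawing, the kind of step, the method and a note on the starting form, but no number. The forecaster reasoned that the starting complex was already held together by a hydrogen bond from N3-H3 to O7, strengthened by the acidifying tosyl group, and that no cost remained for bringing the partners together. It judged the aldehyde carbon a good acceptor, helped a little by the electron-poor aryl group. It weighed against this the donation from the thiophene into the carbonyl, lost on reduction, and the crowding at C4 from the twisted aryl group. It thought the plain ring on the metal made the hydride less rich than a permethylated one, allowed that ring little stabilising contact and little clash with the aryl group, and settled on a modest barrier. It reckoned that the bonds gained roughly paid for turning the hydride-amine into the amido complex, with the sulfonyl group stabilising the amido nitrogen (a mistake, since the new amido nitrogen is N3 and the sulfonyl group sits on N1) and the alcohol staying hydrogen-bonded to the metal fragment, and it called the step mildly downhill. From that small barrier it placed the saddle point early to middle, with Ir6-H6 stretched moderately, H6 still far from C4 and the proton lagging behind the hydride.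

A: What did the calculation find?

B: OrbMol v2 aims to copy ωB97M-V/def2-TZVPD; a small network taught at this level on similar steps corrected its electronic energies. Zero-point energy is left out of the electronic energies, while a hydrogen moves in this step. Counting starts at the starting minimum, in gas-phase electronic energy. The step demands a climb of 21.4 kcal/mol to the saddle point. The barrier starts from one arrangement and conformer of the partners, and a lower one may exist. For the barrier the guess was 8.0 kcal/mol, 13.4 kcal/mol too low.

A: Where does the end lie?

B: The end lies 5.8 kcal/mol above the start, leaving 15.6 kcal/mol for the reverse step. The guess for end minus start, -3.0 kcal/mol, proved 8.8 kcal/mol too low.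

A: What does the top look like?

B: The hydride still bridges metal and carbon at the saddle point, nearer to carbon, while the proton is on the move. At the outset Ir6-H6 is 1.58 Å, at the top 1.89 Å. On Ir6-H6 in the transition state the forecaster named 1.72 Å, which is 0.17 Å too short. C4-H6 is 1.22 Å at the top and 1.10 Å at the finish. The guess of 1.55 Å for C4-H6 at the saddle proved 0.33 Å too long.

A: And the proton?

B: At the outset N3-H3 is 1.02 Å, at the top 1.21 Å. At the finish O7-H3 stands at 0.97 Å. No length is given for O7-H3 at the transition state, where the method is less sure.

A: What of the frame around those atoms?

B: At the top O7-C4 reads 1.33 Å; it is 1.22 Å at the outset and 1.41 Å at the finish. At the outset Ir6-N3 is 2.14 Å, at the top 2.08 Å, at the finish 1.92 Å. Ir6-N1 is 2.06 Å at the top, against 2.11 Å at the outset and 2.05 Å at the finish. The angle Ir6-H6-C4 measures 145° at the top.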